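Start with what hangs on the ring in `CO[C:9]1=[C:8](OC)[C@@H:4](OC(C)=O)[C:5]1=O>>CO[C:9](/[C:8](OC)=[CH:4]/OC(C)=O)=[C:5]=O`. On the left, C9 and C8 each carry a methoxy group, and those two carbons share the ring double bond. C4 carries an acetoxy group and a hydrogen, the only hydrogen on the ring. C5, its neighbour, is the ring carbonyl carbon, and it is bonded to C9 on its other side. The ring has four members. So the carbon with the acetoxy group sits right next to the carbonyl carbon, and C9 with its methoxy group sits on the carbonyl's other side.

On the right the ring is gone. C5 now has C9 and its oxygen as its neighbours, and it is the middle carbon of a ketene. From C9 the chain runs on through C8, with its methoxy group, to C4, which keeps its hydrogen and its acetoxy group. C4 is a stereocentre on the left; on the right it is a carbon of a double bond.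

Comparing the two sides gives the changes. C5-C4 breaks. C5-C9 rises to a double bond, C8-C4 rises to a double bond, and C9-C8 drops to a single bond. The methoxy and acetoxy groups stay on their own carbons.

The step drawn here, read from left to right, is an electrocyclic ring opening of a cyclobutenone to a vinylketene.

The forecaster pictured the electrons shifting around the ring in one cyclic movement. It reasoned that this would give a single transition state with no intermediate, so the path should run in one stage. The forecaster expected that transition state to sit centrally, with C5-C4 stretched and the new pi system still forming. The forecaster argued that the acetoxy oxygen on C4 should lower the barrier by rotating outward and feeding electron density into the breaking bond. It thought that the carbonyl next to the breaking bond would help too. The forecaster concluded that these two effects should trim the barrier of the unsubstituted ring.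

Turn now to the calculation, where unless something else is named, an energy here is an electronic energy at B3LYP-D3(BJ)/def2-SVP in the gas phase, and a barrier is counted from the minimum at the reactant end of the path. The charges are IAO charges and the bond orders are of Wiberg's kind, in the IAO basis.

The bond to watch from here on is C5-C4, the link between the ring carbonyl carbon and the carbon bearing the acetoxy group. What I want to see at each point is how far that link has stretched and what the energy is there. On the climb, at 2% of the stretch of the path in which the bonds change the electronic energy at B3LYP-D3(BJ)/def2-SVP in the gas phase is 8.0 kcal/mol above the minimum at the reactant end of the path, with C5-C4 at 1.63 Å (bond order 0.83).

Next the eye goes to the top of the climb. Where does it lie along the stretch? The transition state comes at 60% of the stretch of the path in which the bonds change. What does the breaking link look like at that spot? At 60% of the stretch of the path in which the bonds change the electronic energy at B3LYP-D3(BJ)/def2-SVP in the gas phase is 24.3 kcal/mol above the minimum at the reactant end of the path, with C5-C4 at 2.28 Å (bond order 0.30). And at which point has C5-C4 passed the middle of its change? C5-C4 reaches half of its change at 49% of the stretch of the path in which the bonds change.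

How high is the climb to that spot? The calculation arrives at a barrier in electronic energy above the minimum at the reactant end of the path at B3LYP-D3(BJ)/def2-SVP in the gas phase that comes to 24.3 kcal/mol. Beside it stands a barrier in electronic energy above the minimum at the reactant end of the path at ωB97M-V/def2-TZVP//B3LYP-D3(BJ)/def2-SVP in the gas phase that comes to 28.5 kcal/mol. On the height of the barrier, the blind forecast of 26.0 kcal/mol for the barrier in electronic energy above the minimum at the reactant end of the path at B3LYP-D3(BJ)/def2-SVP in the gas phase was 1.7 kcal/mol too high, which counts as a hit. As for where the saddle point stands, the blind forecast that the transition state would be central does not hold: judged by how far the bond changes have come, the transition state is late.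

The far side of the top comes next, and the same link is the one to read there. At 99% of the stretch of the path in which the bonds change the electronic energy at B3LYP-D3(BJ)/def2-SVP in the gas phase is 20.9 kcal/mol above the minimum at the reactant end of the path, with C5-C4 at 2.67 Å (bond order 0.10). At 99% of that stretch the path is not yet at its end: the energy there lies 2.7 kcal/mol above the minimum at the product end of the path. For the step as drawn, the calculation gives a reaction energy in electronic energy between the minima at the two ends of the path at B3LYP-D3(BJ)/def2-SVP in the gas phase that comes to 18.2 kcal/mol. The blind forecast that the path would run in one stage holds: along the path the bonds change in one stage.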